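Start at the reactant end of the path, with the four-membered ring that carries the ketone: `C[C@H:2]1[C:5](=O)[CH:3]=[C:9]1C1CCC1>>C/[CH:2]=[C:9](\C1CCC1)[CH:3]=[C:5]=O`. On the left, C2, C5, C3 and C9 make up that ring. C5 is the carbonyl carbon. C2, the one stereocentre, carries a methyl group and a hydrogen. C3 carries a hydrogen, C9 carries a cyclobutyl group, and C3 and C9 share the ring's double bond. On the right the ring is gone and an open chain stands in its place: C2 is doubly bonded to C9, C9 is singly bonded to C3, C3 is doubly bonded to C5, and C5 is doubly bonded to the oxygen. The cyclobutyl group is drawn alike on both sides.

The step drawn here, read from left to right, is an electrocyclic ring opening of a cyclobutenone to a vinylketene.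

The bond that breaks is C5-C2. In the same step C5-C3 rises to a double bond, C9-C2 rises to a double bond, and C3-C9 drops to a single bond. A chemist planning to use this ring opening wants two things from the calculation: the height of the climb and the place of its top on the path.

The level here is B3LYP-D3(BJ)/def2-SVP in the gas phase and the kind of energy electronic energy, save where another is named; a barrier is measured from the minimum at the reactant end of the path. The charges are IAO charges and the bond orders are of Wiberg's kind, in the IAO basis. The path runs in one stage.

Take the bond that breaks and look at C5-C2 in the ring: once 2% of the stretch of the path in which the bonds change lies behind, the electronic energy at B3LYP-D3(BJ)/def2-SVP in the gas phase has come to 11.2 kcal/mol above the minimum at the reactant end of the path; C5-C2 measures 1.65 Å (bond order 0.86). At what point on the stretch has C5-C2 gone through half of its change? C5-C2 reaches half of its change at 50% of the stretch of the path in which the bonds change. Where does the transition state lie? The transition state lies at 53% of that stretch. And how far has the bond change come at that transition state? Judged by how far the bond change has come at the transition state, 55% (under 40% early, over 60% late), the transition state is central; the per cent of the stretch says where it lies on the way, which is another measure.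

How high is the climb? In the calculation, the climb comes out as a 25.8 kcal/mol barrier at B3LYP-D3(BJ)/def2-SVP in the gas phase, in electronic energy, above the minimum at the reactant end of the path. Beside it stands a 28.9 kcal/mol barrier at ωB97M-V/def2-TZVP//B3LYP-D3(BJ)/def2-SVP in the gas phase, in electronic energy, above the minimum at the reactant end of the path.

On the far side of the transition state, look again at C5-C2: once 75% of the stretch of the path in which the bonds change lies behind, the electronic energy at B3LYP-D3(BJ)/def2-SVP in the gas phase has come to 20.8 kcal/mol above the minimum at the reactant end of the path; C5-C2 measures 2.30 Å (bond order 0.19). The point at 75% of that stretch is not the path's end: its energy stands 19.7 kcal/mol above the minimum at the product end of the path. The calculation gives a 1.1 kcal/mol reaction energy at B3LYP-D3(BJ)/def2-SVP in the gas phase, in electronic energy, between the minima at the two ends of the path.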